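`Clc1cccc(/[C:2](=[CH:6]/[CH:5]=[CH2:3])[CH:9]=[CH2:7])c1`

C3-C7 is the bond that has to be made in `Clc1cccc(/[C:2](=[CH:6]/[CH:5]=[CH2:3])[CH:9]=[CH2:7])c1>>Clc1cccc([C:2]2=[CH:9][CH2:7][CH2:3][CH:5]=[CH:6]2)c1`. The step drawn here, read from left to right, is a 6 pi electrocyclic ring closure. The reactant `[CH2:3]=[CH:5]/[CH:6]=[C:2](\[CH:9]=[CH2:7])c1cccc(Cl)c1` is an open-chain conjugated triene. Its six chain carbons run C3, C5, C6, C2, C9, C7, with double bonds at C3-C5, C6-C2 and C9-C7 and single bonds at C5-C6 and C2-C9. Both chain ends, C3 and C7, are methylene carbons bearing two hydrogens each, and C5, C6 and C9 each carry one hydrogen. C2 is the one substituted atom of the chain: it bears a chlorophenyl ring, with the chlorine meta to the ring carbon attached to C2. As drawn, C5 and C9 stand cis across the C6-C2 double bond, with the aryl ring trans to C5. Every bond that changes lies within the chain, and the aryl ring and its chlorine stand outside the set of reacting atoms. The new bond joins C3 to C7. None is broken: the five other bonds that change keep their atoms joined. C3-C5, C6-C2 and C9-C7 each drop to a single bond, while C5-C6 and C2-C9 each rise to a double bond. The product `Clc1cccc([C:2]2=[CH:9][CH2:7][CH2:3][CH:5]=[CH:6]2)c1` has a new six-membered carbocycle, a cyclohexadiene whose two double bonds are conjugated through C6-C2. C3 and C7 are now ring methylene groups bonded to each other, and C2 bears the aryl ring as a ring atom of the diene.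

Electronic energies in the gas phase, barriers from the reactant at its lowest located minimum; both levels on geometries from B3LYP-D3(BJ)/def2-SVP. From B3LYP-D3(BJ)/def2-SVP to B3LYP-D3(BJ)/def2-TZVP this step's barrier goes from 26.7 kcal/mol to 27.6 kcal/mol: by +0.9 kcal/mol. That move has a median of +0.6 kcal/mol in its class (171 steps computed alike) and runs from +0.1 kcal/mol to +1.0 kcal/mol in eight of ten: this step lies inside that span. Add the class's median to a barrier at B3LYP-D3(BJ)/def2-SVP: in eight of ten or more of these steps the sum lay within 0.5 kcal/mol of the barrier at B3LYP-D3(BJ)/def2-TZVP; on a next step of the class allow for as much. Held against this step: the sum, 27.3 kcal/mol, lies 0.3 kcal/mol from the barrier at B3LYP-D3(BJ)/def2-TZVP, 27.6 kcal/mol: inside the allowance.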